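`Cc1ccc(S([N:6]2[CH2:4][CH2:2][C@@H:7]([Cl:8])[CH2:3][C@@H:1]2[CH2:5]C(C)C)(=O)=O)cc1`

The molecule has two rings, a benzene ring bearing a methyl group and a piperidine ring, and a sulfonyl group joins them, its sulfur bonded to a benzene carbon and to N6. The labelled drawing reads `Cc1ccc(S([N:6]2[CH2:4][CH2:2][C@@H:7]([Cl:8])[CH2:3][C@@H:1]2[CH2:5]C(C)C)(=O)=O)cc1`. The piperidine ring runs N6-C1-C3-C7-C2-C4 and closes back on N6; C1 carries an isobutyl group through C5, and C7 carries Cl8. No bond forms or breaks: this is a piperidine ring passing out of its chair. Cl8 on C7 is equatorial and C5 on C1 is axial in the starting chair. The moving part is the chain C4-C2-C7-C3-C1-N6, which takes in every atom of the piperidine ring. The ring starts as a chair and ends as a twist-boat. Behind both geometries and energies stands a neural network potential named OrbMol v2.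

The forecaster began from the cyclohexane picture, with a half-chair-like barrier and a twist-boat lying some way above the chair, and then adjusted for the groups. N6 carried the withdrawing sulfonyl group and looked flattened, with what the forecaster mistook for longer, softer bonds around it (the ring's carbon-nitrogen bonds are in fact shorter than its carbon-carbon bonds); on that picture torsions about N6 were cheaper than about carbon-carbon bonds, so both estimates came down a little. The isobutyl group on C1 was taken to sit axial to avoid the sulfonyl group, paying with contacts to the axial hydrogens on C7 and C4, and the twist-boat was judged to splay it outward and relieve them. That relief stayed partial, as some sulfonyl clash might return if C5 swung toward an equatorial-like direction. Cl8 was thought to cost little as it became pseudo-equatorial or isoclinal, though the turn of its dipole against the sulfonyl dipole was a minor effect of unclear sign. The barrier was placed at forcing the C3-C7-C2-C4 stretch toward planarity, with the chlorine-bearing carbon adding some eclipsing cost. The forecaster therefore settled on a barrier a little under the cyclohexane value and a twist-boat somewhat nearer the start as well.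

The potential was trained to match ωB97M-V with def2-TZVPD. The path runs from the chair across the top into the twist-boat. Counting starts at the starting form, with gas-phase electronic energy, unless said otherwise. The calculation finds a saddle point 10.6 kcal/mol above the start in electronic energy. One starting conformer underlies the barrier. The same step carries a barrier of 10.5 kcal/mol in free energy at 298 K, low modes treated after Grimme. On the barrier in electronic energy the forecaster said 9.5 kcal/mol, which is 1.1 kcal/mol too low. The step ends 5.9 kcal/mol above its start in electronic energy. The free energy of the step at 298 K comes to 5.8 kcal/mol. The twist-boat then faces 4.7 kcal/mol in electronic energy for the reverse step. For end minus start in electronic energy the guess was 4.5 kcal/mol, 1.4 kcal/mol too low. The angle sum at N6 moves from about 360° through 360° at the top to about 350°. The total pucker of the ring is 0.56 Å in the chair, 0.57 Å at the top and 0.75 Å in the twist-boat. Whether this chair is the lower of the two was not computed. Other ways out of this chair, and the other chair, were not computed.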